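In `COC(=O)[C:4](C(C)=O)=[N+:3]=[N-:7].FC(F)(F)[C:1]#[CH:2]>>COC(=O)[C@@:4]1(C(C)=O)[N:3]=[N:7][CH:2]=[C:1]1C(F)(F)F`, two bonds have to be made, C4-C1 and N7-C2.

The step drawn here, read from left to right, is a 1,3-dipolar cycloaddition of a diazo compound to an alkyne.

What does the diazo compound bring to these bonds? Its carbon, C4, carries two carbonyl groups, a methyl ester and an acetyl group, and bears no hydrogen. C4 stands in a double bond to N3, which bears the formal positive charge. N3 is doubly bonded in turn to the terminal N7, which bears the formal negative charge. The chain of C4, N3 and N7 is the part that reacts; the ester and the acetyl group stay whole from left to right.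

What does the alkyne bring? Its triple bond joins C1 and C2. C1 carries the trifluoromethyl group, and C2 carries the one hydrogen of the molecule, at the open end of the alkyne.

Which end meets which? As drawn, C4 bonds to C1, and the terminal nitrogen N7 bonds to C2. The carbon with the two carbonyl groups thus meets the carbon with the trifluoromethyl group, and the nitrogen end meets the carbon with the hydrogen.

What happens to the bonds already there? Nothing breaks outright. C1-C2 drops to a double bond, and C4-N3 drops to a single bond. N3 and N7 are drawn with a double bond in the diazo compound and again in the product.

What is new in the product? A five-membered ring of C4, N3, N7, C2 and C1, with no formal charge on any atom. C4 is now a saturated stereocentre bearing the ester and the acetyl group.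

The geometries come from B3LYP-D3(BJ)/def2-SVP; the barriers, electronic energies in the gas phase, count from the separated molecules. +5.8 kcal/mol: by so much this step's barrier moves from B3LYP-D3(BJ)/def2-SVP, 15.3 kcal/mol, to B3LYP-D3(BJ)/def2-TZVP, 21.1 kcal/mol. In its class, 226 steps computed alike, the same change comes to +2.8 kcal/mol in the median and to between +1.8 kcal/mol and +4.6 kcal/mol in eight of ten: this step lies over the upper end of that span. For a next step of this class computed alike: add the class's median to the barrier at B3LYP-D3(BJ)/def2-SVP and allow for 1.8 kcal/mol: so near the sum came to the barrier at B3LYP-D3(BJ)/def2-TZVP in eight of ten or more of these steps. This step's own sum, 18.1 kcal/mol, misses its barrier at B3LYP-D3(BJ)/def2-TZVP by 3.0 kcal/mol: more than the allowance.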